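`O=[N+]([O-])c1cccc(-[n:1]2[n:7][n:9][c:5](-c3ccccc3)[n:2]2)c1`

A: Start with the ring. A five-membered ring holds four nitrogens and one carbon. N1 carries a phenyl ring with a nitro group in the meta position, and C5 carries a plain phenyl group. N2 stands between those two atoms, joined to both, while N7 and N9 make up the other side of the ring.

B: And what becomes of it?

A: This is the step as drawn: `O=[N+]([O-])c1cccc(-[n:1]2[n:7][n:9][c:5](-c3ccccc3)[n:2]2)c1>>O=[N+]([O-])c1cccc([N-:1][N+:2]#[C:5]c2ccccc2)c1.[N:7]#[N:9]`

B: Which bonds have to go?

A: C5-N9 and N1-N7 break, so N7 and N9 leave as a pair, still joined to each other. On the right, N1 and C5 stay attached to N2, and C5-N2 is drawn as a triple bond, as is N7-N9.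

A: The step drawn here, read from left to right, is a loss of dinitrogen from a 2,5-disubstituted tetrazole to a nitrile imine.

B: Where does the geometry come from?

A: The saddle point and the minima on both sides were optimised at B3LYP-D3(BJ)/def2-SVP in the gas phase. Every other level is a single point on those geometries.

B: Then two questions. How high is the barrier at each level? And how far does each level stand from the geometry's own?

A: Energies are given in electronic energy at B3LYP-D3(BJ)/def2-SVP in the gas phase, unless something else is named, and a barrier is counted from the reactant at its lowest located minimum. For this step the calculation arrives at a barrier in electronic energy above the reactant at its lowest located minimum at B3LYP-D3(BJ)/def2-SVP in the gas phase that comes to 36.4 kcal/mol.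

B: Now the single points, one at a time.

A: Start with a barrier in electronic energy above the reactant at its lowest located minimum at B3LYP/6-31G(d)//B3LYP-D3(BJ)/def2-SVP in the gas phase that comes to 35.8 kcal/mol. Then comes a barrier in electronic energy above the reactant at its lowest located minimum at M06-2X/6-311+G(d,p)//B3LYP-D3(BJ)/def2-SVP in the gas phase that comes to 42.3 kcal/mol. The next single point brings a barrier in electronic energy above the reactant at its lowest located minimum at PBE0-D3(BJ)/def2-SVP//B3LYP-D3(BJ)/def2-SVP in the gas phase that comes to 45.0 kcal/mol.

B: What remains?

A: Two levels that share a functional and differ in basis set. The first of them has a barrier in electronic energy above the reactant at its lowest located minimum at ωB97X-D/def2-SVP//B3LYP-D3(BJ)/def2-SVP in the gas phase that comes to 47.9 kcal/mol. The second has a barrier in electronic energy above the reactant at its lowest located minimum at ωB97X-D/def2-TZVP//B3LYP-D3(BJ)/def2-SVP in the gas phase that comes to 44.6 kcal/mol.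

B: And the energy between the two sides of the step, level by level?

A: The geometry's own level gives a reaction energy in electronic energy between the separate, relaxed molecules of the two sides at B3LYP-D3(BJ)/def2-SVP in the gas phase that comes to 17.9 kcal/mol. The single points open with a reaction energy in electronic energy between the separate, relaxed molecules of the two sides at B3LYP/6-31G(d)//B3LYP-D3(BJ)/def2-SVP in the gas phase that comes to 15.3 kcal/mol. Next stands a reaction energy in electronic energy between the separate, relaxed molecules of the two sides at M06-2X/6-311+G(d,p)//B3LYP-D3(BJ)/def2-SVP in the gas phase that comes to 15.2 kcal/mol. After that comes a reaction energy in electronic energy between the separate, relaxed molecules of the two sides at PBE0-D3(BJ)/def2-SVP//B3LYP-D3(BJ)/def2-SVP in the gas phase that comes to 27.4 kcal/mol. The pair with the shared functional has a reaction energy in electronic energy between the separate, relaxed molecules of the two sides at ωB97X-D/def2-SVP//B3LYP-D3(BJ)/def2-SVP in the gas phase that comes to 25.0 kcal/mol, and then a reaction energy in electronic energy between the separate, relaxed molecules of the two sides at ωB97X-D/def2-TZVP//B3LYP-D3(BJ)/def2-SVP in the gas phase that comes to 18.0 kcal/mol.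

B: Back to the barrier, then, set against the geometry's own level, in the same order.

A: Going from B3LYP-D3(BJ)/def2-SVP to B3LYP/6-31G(d)//B3LYP-D3(BJ)/def2-SVP, in electronic energy in the gas phase, moves the barrier, counted from the reactant at its lowest located minimum, by 0.6 kcal/mol, which counts as about the same.

B: The next one?

A: Going from B3LYP-D3(BJ)/def2-SVP to M06-2X/6-311+G(d,p)//B3LYP-D3(BJ)/def2-SVP, in electronic energy in the gas phase, raises the barrier, counted from the reactant at its lowest located minimum, by 5.9 kcal/mol.

B: And then?

A: Going from B3LYP-D3(BJ)/def2-SVP to PBE0-D3(BJ)/def2-SVP//B3LYP-D3(BJ)/def2-SVP, in electronic energy in the gas phase, raises the barrier, counted from the reactant at its lowest located minimum, by 8.6 kcal/mol.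

B: That leaves the pair.

A: Going from B3LYP-D3(BJ)/def2-SVP to ωB97X-D/def2-SVP//B3LYP-D3(BJ)/def2-SVP, in electronic energy in the gas phase, raises the barrier, counted from the reactant at its lowest located minimum, by 11.4 kcal/mol. Then, for the second of the two, going from B3LYP-D3(BJ)/def2-SVP to ωB97X-D/def2-TZVP//B3LYP-D3(BJ)/def2-SVP, in electronic energy in the gas phase, raises the barrier, counted from the reactant at its lowest located minimum, by 8.2 kcal/mol.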